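I read the drawing before any numbers, as I would for any route I plan at the bench. The step as drawn: `C[SiH:2](C)[CH2:8]/[CH:6]=[CH:3]/c1ccccc1>>C[SiH:2](C)[C@@H:3](c1ccccc1)[CH:6]=[CH2:8]`

On the left, silicon Si2 carries two methyl groups and a hydrogen, and it sits on the methylene carbon C8. C8 is joined to C6, and C6 is double-bonded to C3. C3 carries the phenyl ring and a hydrogen. On the right, Si2 keeps its two methyl groups and its hydrogen but sits on C3. C3 now holds four different groups: the silyl group, the phenyl ring, a hydrogen and a vinyl group made of C6 and C8. The drawing gives this new stereocentre one definite handedness, and C8 has become a methylene end.

As drawn, from left to right, this step is a 1,3-silyl shift of an allylsilane.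

Two bonds at silicon change as drawn: Si2-C3 forms and Si2-C8 breaks. In the carbon chain, C6-C3 drops to a single bond and C8-C6 rises to a double bond. C6 stands between the two carbons that trade the silicon, and it bears no new group on either side.

The numbers need their terms. Unless something else is named, an energy here is an electronic energy at B3LYP-D3(BJ)/def2-SVP in the gas phase, and a barrier is counted from the minimum at the reactant end of the path. The bond orders are of Wiberg's kind, in the IAO basis.

Watch Si2 and the two carbons it moves between, C3 and C8. At 26% of the stretch of the path in which the bonds change the electronic energy at B3LYP-D3(BJ)/def2-SVP in the gas phase is 37.7 kcal/mol above the minimum at the reactant end of the path, with Si2-C3 at 2.66 Å (bond order 0.06), Si2-C8 at 2.10 Å (0.57).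

How high is the top of the path? The calculation gives a 48.1 kcal/mol barrier in electronic energy above the minimum at the reactant end of the path at B3LYP-D3(BJ)/def2-SVP in the gas phase. Beside it stands a 47.7 kcal/mol barrier in electronic energy above the minimum at the reactant end of the path at ωB97M-V/def2-TZVP//B3LYP-D3(BJ)/def2-SVP in the gas phase.

Where does the transition state lie? The transition state comes at 55% of the stretch of the path in which the bonds change. Judged by how far the bond changes have come at the transition state, 53% on average (under 40% early, over 60% late), the transition state is central; the per cent of the stretch says where it lies on the way, which is another measure.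

Do Si2-C8 and Si2-C3 change together, or one after the other? Along the path Si2-C3 lags behind Si2-C8. Si2-C8 is half changed at 35% of the stretch of the path in which the bonds change, and Si2-C3 is half changed at 69% of that stretch. Along the path the bonds change in one stage.

Look again at the same three atoms, Si2, C3 and C8. At 99% of the stretch of the path in which the bonds change the electronic energy at B3LYP-D3(BJ)/def2-SVP in the gas phase is 26.5 kcal/mol above the minimum at the reactant end of the path, with Si2-C3 at 2.00 Å (bond order 0.73), Si2-C8 at 2.90 Å (0.04).

The point at 99% of that stretch is not the path's end: its energy stands 21.0 kcal/mol above the minimum at the product end of the path. For the whole step, the calculation gives a 5.5 kcal/mol reaction energy in electronic energy between the minima at the two ends of the path at B3LYP-D3(BJ)/def2-SVP in the gas phase.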